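How high is the barrier of this ring-forming step, and how far does that number differ from one surrounding to another?

Start with the ring of five reacting atoms at the saddle point of `CC(=O)[C:7]#[N+:5][O-:9].CS/[CH:4]=[CH:3]/C>>CS[C@H:4]1[C:7](C(C)=O)=[N:5][O:9][C@@H:3]1C`: going round, they are C7, N5, O9, C3 and C4. Now take the two molecules on the left of the arrow one at a time, and read each from its drawing. In the left-hand molecule, a nitrile oxide, C7 carries an acetyl group and is joined to N5 by a triple bond. N5 bears a formal plus charge and is bonded to O9, which bears a formal minus charge and stands at the end of the chain. The two ends of that chain are C7 and O9. The right-hand molecule is an alkene: C4 and C3 share the double bond, C4 carries a methylthio group through its sulfur, and C3 carries a methyl group.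

Next look across the arrow and ask what is joined to what. C7 is now bonded to C4, the carbon with the sulfur, and O9 is bonded to C3, the carbon with the methyl group. So C7-C4 forms and O9-C3 forms, and no bond breaks as drawn. C4-C3 drops to a single bond, and C7-N5 drops to a double bond. The drawn product is an isoxazoline, with O9 bonded to N5 in its ring, and it shows neither of the formal charges. The acetyl group stays on C7, the methylthio group on C4 and the methyl group on C3. C4 and C3 are both drawn as stereocentres in the product. All of this belongs to one step with one saddle point, and that saddle point is what your question is about.

Each number in a solvent rests on single points at the gas-phase geometries, in electronic energy at B3LYP-D3(BJ)/def2-SVP, and is set against the gas phase; the barrier is counted from the complex of the two partners; up to 0.5 kcal/mol counts as about the same. The calculation gives this step a barrier of 17.2 kcal/mol in the gas phase. Acetonitrile lowers the barrier by 0.9 kcal/mol in the conductor-like model and lowers it by 0.7 kcal/mol in SMD. Toluene lowers the barrier by 0.5 kcal/mol in the conductor-like model and raises it by 0.2 kcal/mol in SMD: both count as about the same as in the gas phase. Acetonitrile and toluene leave the barrier about where the other does, 0.4 kcal/mol apart, both in the conductor-like model. Charges are IAO charges. The labelled atoms are C7, N5 and O9 of the chain and the alkene carbons C4 and C3, and at them C7-C4 and O9-C3 form while C7-N5 drops to a double bond and C4-C3 drops to a single bond. The labelled atoms bear 0.23 e less charge, whatever its sign, at the transition state than at the reactant end of the path. In every 100 steps computed alike whose labelled atoms bear over 0.10 e less charge, signs aside, at the transition state, acetonitrile in the conductor-like model lowers the barrier in 31, raises it in 33 and leaves it about the same in 36: this step belongs to the 31 with the lower barrier; in SMD acetonitrile lowers this step's barrier.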